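`COc1ccc([C:5]2=[C:6](Cl)[C:7](=O)[C:1](=[O:4])[N:3]2C)cc1`

The ring is five-membered. On C5 sits an aryl group, on N3 a methyl group and on C6 a chlorine, while C7 and C1 each carry a carbonyl oxygen. The reaction as drawn for the 4-methoxyphenyl member is `COc1ccc([C:5]2=[C:6](Cl)[C:7](=O)[C:1](=[O:4])[N:3]2C)cc1>>COc1ccc(/[C:5]([C:6](Cl)=[C:7]=O)=[N:3]\C)cc1.[C-:1]#[O+:4]`, and the pentafluorophenyl member starts from `C[N:3]1[C:1](=[O:4])[C:7](=O)[C:6](Cl)=[C:5]1c1c(F)c(F)c(F)c(F)c1F`. N3-C1 and C1-C7 break, and C1 leaves with O4 as carbon monoxide. In the open chain that remains, N3-C5 rises to a double bond, C6-C5 drops to a single bond and C7-C6 rises to a double bond, while in the carbon monoxide C1-O4 rises to a triple bond.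

What is changed? Only the aryl group on C5 differs between the two members. C5 keeps all its neighbours, and it is bonded to N3, one end of the breaking bond N3-C1.

What should that group do to the barrier? The forecaster reasoned that the group would act mainly on the reactant. The forecaster expected the 4-methoxyphenyl group to reinforce the push-pull system from N3 through C5 and C6 into the C7 carbonyl, a stabilisation that would largely vanish at the transition state. The pentafluorophenyl group should weaken that stabilisation and leave the transition state little affected. The extrusion should then cost less from the pentafluorophenyl compound. The forecaster reasoned that an aryl one atom removed from the breaking bonds would set the two barriers apart by a limited amount.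

What follows is electronic energy at ωB97M-V/def2-TZVP on geometries from B3LYP-D3(BJ)/def2-SVP in the gas phase wherever nothing else is named, with each barrier counted from the reactant at its lowest located minimum. On the order of the two members, the blind forecast that the pentafluorophenyl member would have the lower barrier holds: the barrier in electronic energy above the reactant at its lowest located minimum at ωB97M-V/def2-TZVP//B3LYP-D3(BJ)/def2-SVP in the gas phase for the pentafluorophenyl member, 45.6 kcal/mol, is lower than that for the 4-methoxyphenyl member, 48.2 kcal/mol. The blind forecast of 2.0 kcal/mol for the gap by which the pentafluorophenyl member would lie below the other, both barriers taken in electronic energy above the reactant at its lowest located minimum at ωB97M-V/def2-TZVP//B3LYP-D3(BJ)/def2-SVP in the gas phase, came out 0.6 kcal/mol too small, which counts as a hit. In the calculation, the barrier in electronic energy above the reactant at its lowest located minimum at ωB97M-V/def2-TZVP//B3LYP-D3(BJ)/def2-SVP in the gas phase of the 4-methoxyphenyl member lies 2.6 kcal/mol above that of the pentafluorophenyl member.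

How far has each saddle point carried the two breaking bonds? By bond order is meant the Wiberg bond order in the IAO basis, by charge the IAO charge, at B3LYP-D3(BJ)/def2-SVP. The transition state is late in both members. The two members are about the same in the mean share of their change in bond order that the two breaking bonds have made, the charge on N3, the charge on C7 and the synchronicity, all at the transition state.

What of the atom that the two breaking bonds share? For C1, the charge on C1 at the transition state of the 4-methoxyphenyl member, 0.17 e, is more negative than that at the transition state of the pentafluorophenyl member, 0.20 e.

Where does the step end? The path closes with the open chain and carbon monoxide as separate molecules, and the reaction energy in electronic energy between the separate, relaxed molecules of the two sides at ωB97M-V/def2-TZVP//B3LYP-D3(BJ)/def2-SVP in the gas phase for the pentafluorophenyl member, 33.5 kcal/mol, is lower than that for the 4-methoxyphenyl member, 37.2 kcal/mol.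

The two barriers also stand side by side in a second set of energies, where the barrier in electronic energy above the reactant at its lowest located minimum at B3LYP-D3(BJ)/def2-SVP in the gas phase for the 4-methoxyphenyl member, 51.6 kcal/mol, is higher than that for the pentafluorophenyl member, 48.2 kcal/mol.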